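`CO[Si:8]OC.CC[SiH3:3]`

Student: How high is the barrier of this step, and how far does the number differ from one level of theory to another?

Tutor: Start with what the drawing gives you. One partner has a silicon atom, Si8, that carries two methoxy groups and nothing else. The other has a silicon atom, Si3, that carries an ethyl group and three hydrogens, one of them named H3. Here is the reaction as drawn: `CO[Si:8]OC.CC[SiH3:3]>>CC[SiH2:3][SiH:8](OC)OC`. Compare the two sides atom by atom. In the product Si8 is bonded to Si3 and to the former H3, and both methoxy groups remain on it, while Si3 keeps its ethyl group and two hydrogens. So Si8-Si3 forms, Si8-H3 forms and Si3-H3 breaks.

The step drawn here, read from left to right, is an insertion of a silylene into the Si-H bond of a hydrosilane. The silylene in this step bears two groups bonded through oxygen on its silicon.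

Now your question can be put precisely. How high does the saddle point of this step lie above the two separated molecules? What energy separates the two sides? And how far do these numbers differ from level to level? The saddle point and the minima on both sides were optimised at B3LYP-D3(BJ)/def2-SVP, and each further level below is a single point on those structures. A word on the convention: unless something else is named, an energy here is an electronic energy at B3LYP-D3(BJ)/def2-SVP in the gas phase and a barrier is counted from the separated molecules.

The calculation gives a 23.8 kcal/mol barrier above the separated molecules, in electronic energy at B3LYP-D3(BJ)/def2-SVP in the gas phase. For the step as a whole it finds a reaction energy of -27.3 kcal/mol between the separate, relaxed molecules of the two sides, in electronic energy at B3LYP-D3(BJ)/def2-SVP in the gas phase.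

Now keep the structures and turn to M06-2X/def2-TZVP. This single point yields a 22.4 kcal/mol barrier above the separated molecules, in electronic energy at M06-2X/def2-TZVP//B3LYP-D3(BJ)/def2-SVP in the gas phase. The whole step comes out with a reaction energy of -26.6 kcal/mol between the separate, relaxed molecules of the two sides, in electronic energy at M06-2X/def2-TZVP//B3LYP-D3(BJ)/def2-SVP in the gas phase. With B3LYP-D3(BJ)/def2-SVP as the reference, M06-2X/def2-TZVP//B3LYP-D3(BJ)/def2-SVP gives a barrier, counted from the separated molecules, that is 1.4 kcal/mol lower, in electronic energy in the gas phase.

The remaining level on these structures is ωB97X-D/6-311+G(d,p). Here the saddle point has a 24.9 kcal/mol barrier above the separated molecules, in electronic energy at ωB97X-D/6-311+G(d,p)//B3LYP-D3(BJ)/def2-SVP in the gas phase. For the step as a whole there is a reaction energy of -27.4 kcal/mol between the separate, relaxed molecules of the two sides, in electronic energy at ωB97X-D/6-311+G(d,p)//B3LYP-D3(BJ)/def2-SVP in the gas phase. With B3LYP-D3(BJ)/def2-SVP as the reference, ωB97X-D/6-311+G(d,p)//B3LYP-D3(BJ)/def2-SVP gives a barrier, counted from the separated molecules, that is 1.1 kcal/mol higher, in electronic energy in the gas phase.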